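We begin at the reactant end of the path, where every bond stands as drawn and nothing has started to change. Here is the step on the board: `COC/[CH:1]=[N+:4]1\CCC(=O)[N-:8]1.C[N:9]=[CH2:3]>>COC[C@@H:1]1[N:4]2CCC(=O)[N:8]2[N:9](C)[CH2:3]1`. The step drawn here, read from left to right, is a 1,3-dipolar cycloaddition of an azomethine imine to an imine. This way round is one of two ways in which these two partners could add; calculation alone does not settle which way such partners take in an experiment.

Let us read the left side slowly. The first partner, `COC/[CH:1]=[N+:4]1\CCC(=O)[N-:8]1`, is a five-membered ring with N4 and N8 as neighbours. The other ring atoms are two methylene carbons and a carbonyl carbon. N4 carries the formal plus charge and a double bond out of the ring to C1. N8 carries the formal minus charge and is bonded to the carbonyl carbon. C1 holds one hydrogen and a methoxymethyl group. In the second partner, `C[N:9]=[CH2:3]`, C3 is a methylene end, double-bonded to N9, and N9 carries a methyl group.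

Now we read across the arrow. Two bonds form, C1-C3 and N8-N9. C1-N4 drops to a single bond, and C3-N9 drops to a single bond. The formal charges on N4 and N8 are gone in the drawn product, which has two five-membered rings sharing N4 and N8. The path we follow is the exo one, and at its transition state the reacting atoms form a ring of five atoms.

Before we put any energy on the board, one convention: what follows is electronic energy at B3LYP-D3(BJ)/def2-SVP in the gas phase, with each barrier counted from the complex of the two partners, wherever nothing else is named. And for the bonds, by bond order is meant the Wiberg bond order in the IAO basis, by charge the IAO charge.

What distances and bond orders do C1-C3 and N8-N9 show on the way up? At 33% of the stretch of the path in which the bonds change, the electronic energy at B3LYP-D3(BJ)/def2-SVP in the gas phase is 19.6 kcal/mol above the complex of the two partners, with C1-C3 at 1.96 Å (bond order 0.52), N8-N9 at 2.23 Å (0.29). Where does the transition state lie on this stretch? 33% of the stretch of the path in which the bonds change lies before the transition state. How high is that transition state? The calculation finds a barrier that comes to 19.6 kcal/mol in electronic energy above the complex of the two partners at B3LYP-D3(BJ)/def2-SVP in the gas phase. Beside it stands a barrier that comes to 22.1 kcal/mol in electronic energy above the complex of the two partners at ωB97M-V/def2-TZVP//B3LYP-D3(BJ)/def2-SVP in the gas phase. And how far have the bond changes come there? Judged by how far the bond changes have come at the transition state, 42% on average (under 40% early, over 60% late), the transition state is central; the per cent of the stretch says where it lies on the way, which is another measure. The path has a single stage.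

We go on along the path and stay with the atoms C1, C3, N8 and N9. At 99% of the stretch of the path in which the bonds change, the electronic energy at B3LYP-D3(BJ)/def2-SVP in the gas phase is 1.0 kcal/mol below the complex of the two partners, with C1-C3 at 1.55 Å (bond order 0.96), N8-N9 at 1.49 Å (0.91). The point at 99% of that stretch is not the path's end: its energy stands 4.1 kcal/mol above the minimum at the product end of the path. For the whole step, the calculation has a reaction energy that comes to -5.1 kcal/mol in electronic energy between the minima at the two ends of the path at B3LYP-D3(BJ)/def2-SVP in the gas phase.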